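The starting structure `CO[C:1]1=[N:7][C:6](C)(C)[NH:4]1` is a four-membered ring made of C1, N7, C6 and N4. C1 bears a methoxy group and is drawn with a double bond to N7. C6 carries two methyl groups and sits between the two nitrogens. N4 bears a hydrogen.

What has to change to reach `[H]/[N:4]=[C:1](\OC)[N:7]=[C:6](C)C`? The ring opens: C6-N4 breaks. In the drawn structures C6-N7 rises to a double bond, C1-N7 drops to a single bond, and N4-C1 rises to a double bond. The product is an open chain that runs from N4 through C1 and N7 to C6. The methoxy group stays on C1, the two methyl groups stay on C6, and the hydrogen stays on N4.

Which atoms take part at the saddle point? The reacting atoms form a ring of four atoms there, the same four atoms that carry all four changing bonds.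

How are the energies counted? The geometries of the saddle point and of the minima on both sides were found at B3LYP-D3(BJ)/def2-SVP, and every other level is a single point on them. For what comes next, energies are given in electronic energy at B3LYP-D3(BJ)/def2-SVP in the gas phase, unless something else is named, and a barrier is counted from the minimum at the reactant end of the path.

How high is the climb, and how does the number depend on the level chosen? The calculation gives this answer for the ring opening: on the geometries optimised at B3LYP-D3(BJ)/def2-SVP, the saddle point's and those of the minima on both sides, the barrier in electronic energy above the minimum at the reactant end of the path in the gas phase comes to 22.9 kcal/mol at B3LYP-D3(BJ)/def2-SVP, 23.0 kcal/mol at B3LYP/def2-SVP and 27.1 kcal/mol at M06-2X/def2-TZVP.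

What does the reaction energy come to? At the level of the geometries the calculation gives a reaction energy in electronic energy between the minima at the two ends of the path at B3LYP-D3(BJ)/def2-SVP in the gas phase that comes to -11.4 kcal/mol. With the dispersion term left out it gives a reaction energy in electronic energy between the minima at the two ends of the path at B3LYP/def2-SVP//B3LYP-D3(BJ)/def2-SVP in the gas phase that comes to -11.2 kcal/mol. The third level gives a reaction energy in electronic energy between the minima at the two ends of the path at M06-2X/def2-TZVP//B3LYP-D3(BJ)/def2-SVP in the gas phase that comes to -7.4 kcal/mol.

What does the dispersion term do to the barrier? According to the calculation, at B3LYP-D3(BJ)/def2-SVP, in electronic energy, the D3(BJ) dispersion term moves the barrier, counted from the minimum at the reactant end of the path, by 0.1 kcal/mol, which counts as about the same.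

What does the remaining change of level do? According to the calculation, in electronic energy in the gas phase, the change from B3LYP-D3(BJ)/def2-SVP to M06-2X/def2-TZVP//B3LYP-D3(BJ)/def2-SVP raises the barrier, counted from the minimum at the reactant end of the path, by 4.2 kcal/mol.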